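The forecaster thought first of what the drawing shows: `CCC[c:3]1[n:7][n:5][n:8](-c2ccccc2)[n:2]1>>CCC[C:3]#[N+:2][N-:8]c1ccccc1.[N:7]#[N:5]`. As drawn, from left to right, this step is a loss of dinitrogen from a 2,5-disubstituted tetrazole to a nitrile imine. The ring has five atoms, with the propyl group on C3 and the phenyl group on N8. Two ring bonds break, C3-N7 and N8-N5, and N5 and N7 leave as dinitrogen.

What has to be weighed before any figure can be trusted? The forecaster reasoned that the great stability of dinitrogen would pull the step forward. It reasoned that the step would still have to pay for the ring and for a high-energy dipole with separated charges. The forecaster judged that this balance would fix the barrier at one firm figure.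

Which of the two bonds should stretch the further? The forecaster reasoned that a nitrogen-nitrogen bond would be weaker than a carbon-nitrogen bond. It pictured N8-N5 stretched somewhat beyond C3-N7 at the transition state. The forecaster judged that both bonds would stand at a comparable stage of their stretching. The forecaster concluded that the transition state would be central.

Each of these claims needs its own check, and the lengths come first. How long is C3-N7 in the reactant, and how long at the saddle point? The optimised geometries have C3-N7 at 1.36 Å at the reactant end of the path and C3-N7 at 1.77 Å at the transition state. The forecast of 1.95 Å for C3-N7 was 0.18 Å too long.

What about N8-N5 in the same two structures? Here the optimised geometries show N8-N5 at 1.33 Å at the reactant end of the path and N8-N5 at 2.19 Å at the transition state. The forecast of 2.05 Å for N8-N5 was 0.14 Å too short, which counts as a hit. The two bonds, though, are stretched less evenly than the forecaster judged they would be.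

Lengths alone put no price on the step. For the energies, what follows is free energy (harmonic, 1 M) at ωB97M-V/def2-TZVP on geometries from B3LYP-D3(BJ)/def2-SVP in the gas phase wherever nothing else is named, with each barrier counted from the minimum at the reactant end of the path. How do the two ends of the path compare? The calculation arrives at a reaction energy in free energy (harmonic, 1 M) between the minima at the two ends of the path at ωB97M-V/def2-TZVP//B3LYP-D3(BJ)/def2-SVP in the gas phase that comes to 10.8 kcal/mol. And what is the height of the saddle point itself? With the saddle point and the minima on both sides kept as optimised at B3LYP-D3(BJ)/def2-SVP, the barrier in free energy (harmonic, 1 M) above the minimum at the reactant end of the path in the gas phase comes to 34.3 kcal/mol at B3LYP-D3(BJ)/def2-SVP, 33.6 kcal/mol at B3LYP-D3(BJ)/6-31G(d), 40.1 kcal/mol at M06-2X/6-311+G(d,p), 41.4 kcal/mol at ωB97X-D/6-311+G(d,p) and 41.9 kcal/mol at ωB97M-V/def2-TZVP. The blind forecast of 37.0 kcal/mol for the barrier in free energy (harmonic, 1 M) above the minimum at the reactant end of the path at ωB97M-V/def2-TZVP//B3LYP-D3(BJ)/def2-SVP in the gas phase was 4.9 kcal/mol too low.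

Can a surrounding medium safely be left aside? Going from the gas phase to the SMD (solvation model based on density) continuum model of acetonitrile at B3LYP-D3(BJ)/def2-SVP, in electronic energy, raises the barrier, counted from the reactant at its lowest located minimum, by 1.5 kcal/mol. Going from the gas phase to a conductor-like polarizable continuum model of toluene at B3LYP-D3(BJ)/def2-SVP, in electronic energy, moves the barrier, counted from the reactant at its lowest located minimum, by 0.7 kcal/mol, which counts as about the same.

One question remains: how far has each bond changed at the saddle point? The bond orders are of Wiberg's kind, in the IAO basis and the charges are IAO charges, at B3LYP-D3(BJ)/def2-SVP. The two breaking bonds stand with C3-N7 with a bond order of 0.55 at the transition state and N8-N5 with a bond order of 0.31. Two of the bonds that survive the split show C3-N2 with a bond order of 1.88 and N5-N7 with a bond order of 2.51. Does the charge on the phenyl-bearing nitrogen tell anything further? That atom has 0.15 e on N8 at the reactant end of the path and -0.18 e on N8 at the transition state. What remains is to set each bond against its end point. C3-N7 has covered 59% of the way to its product bond order, and N8-N5 has covered 76% of the way to its product bond order. On average the two breaking bonds stand at 68% of their change in bond order, and the optimised saddle point has a synchronicity of 0.88 at the transition state. The path has a single stage. The blind forecast that the transition state would be central does not hold: the transition state is late.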